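`CC[C:3](C)=[N+:7]=[N-:1].C[C:8]#[CH:5]>>CC[C@@:3]1(C)[N:7]=[N:1][CH:5]=[C:8]1C`

`CC[C:3](C)=[N+:7]=[N-:1].C1CC1[C:8]#[CH:5]>>CC[C@:3]1(C)[N:7]=[N:1][CH:5]=[C:8]1C1CC1`

Read from left to right, both reactions drawn here are of one class: each is a 1,3-dipolar cycloaddition of a diazo compound to an alkyne.

Same in both: the diazo compound `CC[C:3](C)=[N+:7]=[N-:1]`, with C3 carrying an ethyl and a methyl group, N7 the central nitrogen with the formal plus charge, and N1 the terminal nitrogen with the formal minus charge. Also the same: the alkyne is terminal, with C5 as the end carbon bearing its hydrogen and C8 as the inner carbon. Two bonds form in both reactions: C3-C8 and N1-C5. Nothing breaks outright as drawn. C3-N7 drops to a single bond, and C8-C5 goes from triple to double.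

The one change is the group on C8. The methyl member has the alkyne `C#CC`, with a methyl group there. The cyclopropyl member has `C#CC1CC1`, with a cyclopropyl ring attached through one ring carbon. So the varied group sits directly on an atom that gains a bond.

Each product is a five-membered ring running C3, N7, N1, C5, C8, with double bonds between N7 and N1 and between C5 and C8. C3 ends up with four different substituents: ethyl, methyl, N7 and C8. The methyl member gives `CC[C@@]1(C)N=NC=C1C`, and the cyclopropyl member gives `CC[C@]1(C)N=NC=C1C1CC1`.

No lower barrier is named where the two lie within 1.0 kcal/mol; the numbers compared are barriers at B3LYP-D3(BJ)/def2-SVP in the gas phase; each structure is optimised at B3LYP-D3(BJ)/def2-SVP, and the harmonic frequencies are computed on it at the same level; the two barriers have one kind of zero: the separated molecules; 298.15 K and 1 atm, ideal gas, are the conditions of the free energies; from two separated molecules a barrier in free energy also counts the free motion that is lost when the two move as one at the saddle point, which the electronic energy leaves out.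

For the methyl member the barrier in electronic energy is 12.0 kcal/mol, for the cyclopropyl member it is 10.8 kcal/mol: the two lie 1.2 kcal/mol apart, and the cyclopropyl member has the lower barrier.

The methyl member's barrier stands at 24.8 kcal/mol and the cyclopropyl member's at 24.5 kcal/mol in free energy: 0.3 kcal/mol apart, and so too close to call.

From electronic energy to free energy the methyl member's barrier moves by +12.8 kcal/mol and the cyclopropyl member's by +13.7 kcal/mol; the gap between the two, counted as the cyclopropyl member's barrier less the methyl member's, changes from -1.2 kcal/mol to -0.3 kcal/mol, by 0.9 kcal/mol.

With 327 pairs of 313 reactions of this class counted, barriers move by 12.8 kcal/mol in the median, gaps by 0.6 kcal/mol, each taken without its sign; in eight of ten pairs the gap moves by 1.1 kcal/mol at most; the order that is called in electronic energy, in 226 pairs, stands in free energy in 196, is turned round in none and is too close to call in 30; this pair is one of those counted.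

Should a further pair of this class come up, the gap in electronic energy carries over to free energy as it is, within 1.1 kcal/mol in eight cases of ten; a single barrier is another matter: its median move, 12.8 kcal/mol, is at least twice the gap's, 0.6 kcal/mol; the 1.1 kcal/mol comes from the spread of the gaps' moves and holds nothing of the error of the harmonic treatment.

For this pair the gap's move is 0.9 kcal/mol: within the 1.1 kcal/mol of eight in ten; the cyclopropyl member has the lower barrier in electronic energy; in free energy the two are too close to call.

How often such an estimate holds was counted on some computed cases of the class; for further cases it may hold less often.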